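Bonds to make in `O=[C:6]=[CH:2]Cl.CC(C)[C:4](C)=[C:9]=O>>CC(C)[C@@:4]1(C)[C:6](=O)[C@H:2](Cl)[C:9]1=O`: C2-C9 and C6-C4. C2-C6 and C4-C9 each drops to a single bond, and neither breaks. As drawn, from left to right, this step is a [2+2] cycloaddition of two ketenes to a cyclobutane-1,3-dione.

On the left stands chloroketene, `O=[C:6]=[CH:2]Cl`. Its central ketene carbon is C6, doubly bonded to oxygen and to C2, and C2 carries one chlorine and one hydrogen. The partner is the ketene `CC(C)[C:4](C)=[C:9]=O`. Its central carbon is C9, doubly bonded to oxygen and to C4, and C4 carries a methyl group and an isopropyl group. Note the crossover: C2-C9 links the chlorine-bearing carbon to the central carbon of the partner, and C6-C4 links the central carbon of chloroketene to the carbon with the two alkyl groups.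

On the right stands a single molecule, `CC(C)[C@@:4]1(C)[C:6](=O)[C@H:2](Cl)[C:9]1=O`. It has a four-membered ring made only of carbon. Ring order: C4, C6, C2, C9, and back to C4. C6 and C9 are the ketone carbons, each with its oxygen, and they alternate with C2 and C4. C2 and C4 are both drawn as stereocentres, with the configuration specified at each.

The comparison is of electronic energies in the gas phase; only the level of the energy changes: the geometries are those of B3LYP-D3(BJ)/def2-SVP; by reaction energy is meant the difference between the separate, relaxed molecules of the two sides. From B3LYP-D3(BJ)/def2-SVP to B3LYP-D3(BJ)/def2-TZVP this step's reaction energy goes from -34.7 kcal/mol to -27.9 kcal/mol: the reaction energy shifts by +6.8 kcal/mol. Among the 52 steps counted for this class, the shift has a median of +6.9 kcal/mol, eight of ten from +6.0 kcal/mol to +8.0 kcal/mol; among those counted, this step lies inside that span. As to a further step of the class, the reaction energy at B3LYP-D3(BJ)/def2-TZVP is estimated as the one at B3LYP-D3(BJ)/def2-SVP plus 6.9 kcal/mol, give or take 1.1 kcal/mol, that span's farthest reach from its median; that margin is on the change of level alone. Applied to this step, the rule turns -34.7 kcal/mol into -27.8 kcal/mol (plus 6.9 kcal/mol); at B3LYP-D3(BJ)/def2-TZVP the calculation gives -27.9 kcal/mol, a gap of 0.1 kcal/mol, inside the margin. With the geometries unchanged, a better level, ωB97M-V/def2-TZVP, gives this step a reaction energy of -34.7 kcal/mol.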